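`C[N:8]=[N+:3]=[N-:2].CN(C)[CH:1]=[CH2:4]`

One saddle point, and I keep meeting several barriers for it: which number is the barrier of this step?

Look at the ring of atoms in which the bonds change, five in all: N8, N3, N2, C1 and C4, in `C[N:8]=[N+:3]=[N-:2].CN(C)[CH:1]=[CH2:4]>>CN(C)[C@H:1]1[N:2]=[N:3][N:8](C)[CH2:4]1`. The molecule `C[N:8]=[N+:3]=[N-:2]` brings N8, N3 and N2, with a methyl group on N8. The molecule `[CH2:4]=[CH:1]N(C)C` brings C1 and C4, with the dimethylamino group on C1. N8-C4 and N2-C1 are the two new bonds, while N8-N3 and C4-C1 each drop to a single bond. The step drawn here, read from left to right, is a 1,3-dipolar cycloaddition of an azide to an alkene.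

How high is the pass between these two ends? What becomes of that number when we change the kind of energy, the level of theory or the surroundings?

Start with the bare number. Unless something else is named, an energy here is an electronic energy at ωB97M-V/def2-TZVP on geometries from B3LYP-D3(BJ)/def2-SVP in the gas phase, and a barrier is counted from the separated molecules. The calculation gives a barrier in electronic energy above the separated molecules at ωB97M-V/def2-TZVP//B3LYP-D3(BJ)/def2-SVP in the gas phase that comes to 23.8 kcal/mol.

Now keep the saddle point and the separated molecules, and change only the kind of energy. With the zero-point term, the step has a barrier in electronic energy with zero-point energy above the separated molecules at ωB97M-V/def2-TZVP//B3LYP-D3(BJ)/def2-SVP in the gas phase that comes to 24.9 kcal/mol. Enthalpy comes next, as a barrier in enthalpy above the separated molecules at ωB97M-V/def2-TZVP//B3LYP-D3(BJ)/def2-SVP in the gas phase that comes to 24.2 kcal/mol.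

The free energy of activation is the difference in Gibbs free energy between the transition state and the starting molecules, at a stated temperature and standard state. For this step we arrive at a barrier in free energy (harmonic, 1 atm) above the separated molecules at ωB97M-V/def2-TZVP//B3LYP-D3(BJ)/def2-SVP in the gas phase that comes to 37.2 kcal/mol. A separate treatment of the low modes gives a barrier in free energy (low modes after Grimme, 1 atm) above the separated molecules at ωB97M-V/def2-TZVP//B3LYP-D3(BJ)/def2-SVP in the gas phase that comes to 37.7 kcal/mol.

The standard state is the remaining choice. Taken with the harmonic treatment, it yields a barrier in free energy (harmonic, 1 M) above the separated molecules at ωB97M-V/def2-TZVP//B3LYP-D3(BJ)/def2-SVP in the gas phase that comes to 35.3 kcal/mol. Taken with the low modes treated separately, it yields a barrier in free energy (low modes after Grimme, 1 M) above the separated molecules at ωB97M-V/def2-TZVP//B3LYP-D3(BJ)/def2-SVP in the gas phase that comes to 35.8 kcal/mol.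

Now go back to electronic energy, keep the geometries and change the level. The barrier in electronic energy above the separated molecules in the gas phase, always with the saddle point and the minima on both sides as optimised at B3LYP-D3(BJ)/def2-SVP, comes to 17.2 kcal/mol at B3LYP-D3(BJ)/def2-SVP, 20.9 kcal/mol at B3LYP-D3(BJ)/def2-TZVP, 17.5 kcal/mol at PBE0-D3(BJ)/def2-SVP and 23.8 kcal/mol at ωB97M-V/def2-TZVP. Each can also be held against the level of the geometry. Set against B3LYP-D3(BJ)/def2-SVP, B3LYP-D3(BJ)/def2-TZVP//B3LYP-D3(BJ)/def2-SVP raises the barrier, counted from the separated molecules, by 3.7 kcal/mol, both in electronic energy in the gas phase. Set against B3LYP-D3(BJ)/def2-SVP, PBE0-D3(BJ)/def2-SVP//B3LYP-D3(BJ)/def2-SVP moves the barrier, counted from the separated molecules, by 0.3 kcal/mol, which counts as about the same, both in electronic energy in the gas phase.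

Solvent comes last, with two continuum models for each of two media. Going from the gas phase to a conductor-like polarizable continuum model of acetonitrile at B3LYP-D3(BJ)/def2-SVP, in electronic energy, raises the barrier, counted from the separated molecules, by 1.3 kcal/mol. Going from the gas phase to the SMD (solvation model based on density) continuum model of acetonitrile at B3LYP-D3(BJ)/def2-SVP, in electronic energy, moves the barrier, counted from the separated molecules, by 0.0 kcal/mol, which counts as about the same. Going from the gas phase to a conductor-like polarizable continuum model of toluene at B3LYP-D3(BJ)/def2-SVP, in electronic energy, moves the barrier, counted from the separated molecules, by 0.8 kcal/mol, which counts as about the same. Going from the gas phase to the SMD (solvation model based on density) continuum model of toluene at B3LYP-D3(BJ)/def2-SVP, in electronic energy, moves the barrier, counted from the separated molecules, by 0.6 kcal/mol, which counts as about the same.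

Where does the step lead? It leads to `C[N:8]1[CH2:4][C@@H:1](N(C)C)[N:2]=[N:3]1`, a ring of five atoms that holds N8-C4 and N2-C1 as new bonds. The path shows a -17.5 kcal/mol reaction energy in electronic energy between the minima at the two ends of the path at B3LYP-D3(BJ)/def2-SVP in the gas phase. It also shows a -23.5 kcal/mol reaction energy in electronic energy between the minima at the two ends of the path at ωB97M-V/def2-TZVP//B3LYP-D3(BJ)/def2-SVP in the gas phase.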